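On the reacting atoms of `[CH:2]#[N+:4][CH2-:9].COC[N:3]=[CH2:7]>>COC[N:3]1[CH2:9][N:4]=[CH:2][CH2:7]1`, C2 carries one hydrogen, N4 a formal positive charge and C9 a formal negative charge as a methylene carbon, while C7 is a methylene end and N3 bears a methoxymethyl group. The step drawn here, read from left to right, is a 1,3-dipolar cycloaddition of a nitrile ylide to an imine. The ylide `[CH:2]#[N+:4][CH2-:9]` is a chain of three heavy atoms, C2, N4 and C9, with a triple bond between C2 and N4. The imine `[CH2:7]=[N:3]COC` has its double bond between N3 and C7. The product `COC[N:3]1[CH2:7][CH:2]=[N:4][CH2:9]1` is a single five-membered ring. Two bonds are new on that side: C2-C7 forms, joining the hydrogen-bearing end of the ylide to the methylene end of the imine, and C9-N3 forms, joining the other ylide end to the imine nitrogen. C7-N3 drops to a single bond. C2 and N4 are double-bonded in the ring, and both formal charges are gone. No bond is lost outright. Electronic energies in the gas phase are used throughout; one set of geometries, optimised at B3LYP-D3(BJ)/def2-SVP, serves both levels; by reaction energy is meant the difference between the separate, relaxed molecules of the two sides. From B3LYP/def2-SVP to B3LYP-D3(BJ)/def2-SVP this step's reaction energy goes from -60.1 kcal/mol to -65.2 kcal/mol, a shift of -5.1 kcal/mol. For this class (45 counted steps), shifts run from -8.8 kcal/mol to -5.6 kcal/mol in eight cases of ten, with a median of -6.8 kcal/mol; among those counted, this step lies over that span. As to a further step of the class, take 6.8 kcal/mol off its reaction energy at B3LYP/def2-SVP to estimate the one at B3LYP-D3(BJ)/def2-SVP, allowing 2.0 kcal/mol, as far as that span reaches from the median; the margin is on the shift between the two levels alone, not on how accurate either level is. For this step the rule yields -60.1 kcal/mol less 6.8 kcal/mol, that is -66.9 kcal/mol; the calculation at B3LYP-D3(BJ)/def2-SVP has -65.2 kcal/mol, 1.7 kcal/mol away, inside the margin; since the margin is the span's longer side, a step beyond the end nearer the median can still lie inside it.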